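Start with the groups around the reacting atoms in `CC(=O)OC[C:9]1=[C:1](C(F)(F)F)[O:2][C:6](=[O:10])[C:5]1=[O:7]>>CC(=O)OC[C:9]([C:1](C(F)(F)F)=[O:2])=[C:5]=[O:7].[C-:6]#[O+:10]`: the reactant carries a trifluoromethyl group on C1 and a methylene group on C9, and that methylene carbon holds the oxygen of an acetate ester. The step drawn here, read from left to right, is a loss of carbon monoxide from a furan-2,3-dione to an alpha-oxoketene. The reactant is a five-membered ring made of C9, C1, O2, C6 and C5, with O2 as its one ring oxygen. C9 and C1 share the carbon-carbon double bond of the ring. C6 and C5 are neighbouring carbonyl carbons: C6 bears O10 and is bonded to O2, while C5 bears O7 and is bonded to C9. Two bonds break, O2-C6 and C6-C5. Those two breaks release C6 with O10 as carbon monoxide, the smaller of the two products as drawn, with the C6-O10 bond rising to a triple bond, and the ring opens into a chain. At the other end of the broken O2-C6 bond, the O2-C1 bond rises to a double bond, which gives a ketone carbonyl bearing the trifluoromethyl group. The C9-C1 bond drops to a single bond. The C5-C9 bond rises to a double bond, and C5 becomes the ketene carbon that stands between C9 and O7. In the alpha-oxoketene, C9 is bonded to C5, to the ketone carbon C1 and to the methylene carbon of the ester arm. The zero of every barrier is the reactant at its lowest located minimum; no structure was relaxed in a solvent model: each such model acts on the gas-phase geometries as they are; barriers are told in electronic energy, at B3LYP-D3(BJ)/def2-SVP. For this step a barrier of 26.8 kcal/mol in the gas phase stands beside one of 27.8 kcal/mol in a conductor-like polarizable continuum model of toluene, a shift of +1.0 kcal/mol with the change of medium. Across the 368 steps counted in this class, the shift of the barrier has +1.7 kcal/mol as its median and +0.9 kcal/mol to +2.0 kcal/mol as the span of eight in ten; this step, itself counted, lies within that span. As for a further step of this class, the class's rule gives that step's barrier in the conductor-like model of toluene as the one in the gas phase plus 1.7 kcal/mol, the margin being 0.8 kcal/mol, the farthest that the span runs from its median; the margin is as wide as the shift scatters in the class and says nothing of a model's accuracy. With this step's own numbers the rule reads 26.8 kcal/mol plus 1.7 kcal/mol, or 28.5 kcal/mol; computed in the conductor-like model of toluene, the barrier is 27.8 kcal/mol; the two lie 0.7 kcal/mol apart, inside the margin; with nothing added the gap would be 1.0 kcal/mol.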